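Question: what becomes of the bonds in the step `COC(=O)[C:7]1=[C:8](c2cccc(F)c2)[C@H:1]2O[C@@H:6]1[CH:9]=[CH:2]2>>COC(=O)[C:7]#[C:8]c1cccc(F)c1.o1[cH:1][cH:2][cH:9][cH:6]1`, and where does this step stand within its class?

Answer: the methyl ester group sits on C7, and a phenyl ring with fluorine meta to C8 sits on C8; a double bond joins these two carbons. C1 stands next to C8 and C6 next to C7. Each of these two carries one hydrogen, and a bridging oxygen joins them. C2 and C9 each carry one hydrogen as well and are joined by a double bond, with C2 bound to C1 and C9 bound to C6.

As drawn, from left to right, this step is a retro-Diels-Alder loss of an alkyne from a 7-oxanorbornadiene to a furan.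

The reactant is a single bicyclic molecule, a six-membered carbon ring spanned by one oxygen atom. The product side holds two separate molecules. One is the alkyne `COC(=O)[C:7]#[C:8]c1cccc(F)c1`, whose triple bond joins C7 and C8. The other is furan, `[cH:9]1[cH:2][cH:1]o[cH:6]1`, whose ring consists of the oxygen with C1, C2, C9 and C6. Two bonds break, C1-C8 and C6-C7, and no bond forms between atoms that were apart in the reactant. C7-C8 rises to a triple bond. C1-C2 rises to a double bond, and C9-C6 rises to a double bond. C2-C9 drops to a single bond.

Both levels are run on one set of geometries, from B3LYP-D3(BJ)/def2-SVP; the energies are electronic, in the gas phase; by reaction energy is meant the difference between the separate, relaxed molecules of the two sides. From B3LYP/def2-SVP to B3LYP-D3(BJ)/def2-SVP this step's reaction energy goes from 8.4 kcal/mol to 18.7 kcal/mol: a shift of +10.3 kcal/mol. Among the 242 steps counted for this class, the same change of level shifts the reaction energy by +7.0 kcal/mol in the median, by +5.5 kcal/mol to +10.2 kcal/mol in eight of ten; among those counted, this step lies over that span. For a further step of this class, the class's rule gives that step's reaction energy at B3LYP-D3(BJ)/def2-SVP as the one at B3LYP/def2-SVP plus 7.0 kcal/mol, with a margin of 3.2 kcal/mol, that span's farthest reach from its median; it is the shift's spread that the margin measures: how near either level comes to the true value is another matter. On this step: 8.4 kcal/mol plus 7.0 kcal/mol gives 15.4 kcal/mol; at B3LYP-D3(BJ)/def2-SVP the calculation gives 18.7 kcal/mol, a gap of 3.3 kcal/mol, outside the margin.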